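`C[CH:2]1N[C:5]1(N)[OH:9].[CH2:4]=[CH2:1]`

The bonds to be made are C4-H9 and C2-C1, and the bonds to be broken are O9-H9 and C2-C5, in the reaction `C[CH:2]1N[C:5]1(N)[OH:9].[CH2:4]=[CH2:1]>>C[CH:2](N[C:5](N)=[O:9])[CH2:1][CH3:4]`. The steps of its class are taken from two public data sets and computed anew: those in which the same pattern of bonds between the same elements forms, breaks and changes in order. The ring compound `C[CH:2]1N[C:5]1(N)[OH:9]` is a three-membered ring of two carbons and one nitrogen. C2 carries a methyl group and one hydrogen. C5, the other ring carbon, carries an amino group and a hydroxyl group, whose oxygen is O9 and whose hydrogen is H9. The ring nitrogen bears one hydrogen and is bonded to both C2 and C5, and none of its bonds stands among those that change. The partner `[CH2:4]=[CH2:1]` is ethene, with C1 and C4 as its two methylene ends, joined by the double bond. On the ring side, C2-C5 is the bond between the two ring carbons: it breaks, and the ring opens, with the nitrogen still bonded to both carbons. C2 gains a new bond to C1 of the ethene. At the other end of the ethene, C4 takes H9 from the hydroxyl group, and O9-H9 is lost. C5-O9 rises to a double bond, and C1-C4 drops to a single bond. At the saddle point, the reacting atoms form a ring of six atoms: C2, C1, C4, H9, O9 and C5. The product `[CH3:4][CH2:1][CH:2](C)N[C:5](N)=[O:9]` is an open chain with a urea unit: C5 now bears a carbonyl oxygen, and C2 bears an ethyl group built from C1 and C4.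

On geometries from B3LYP-D3(BJ)/def2-SVP throughout: electronic energies in the gas phase, with barriers from the separated molecules. +0.9 kcal/mol: by so much this step's barrier moves from M06-2X/def2-TZVP, 45.9 kcal/mol, to ωB97M-V/def2-TZVP, 46.8 kcal/mol. The class's own record, 68 steps computed alike: a median move of -0.3 kcal/mol, eight of ten from -1.1 kcal/mol to +1.4 kcal/mol: this step lies inside that span. Between M06-2X/def2-TZVP and ωB97M-V/def2-TZVP the class's median move is small, -0.3 kcal/mol: on a next step of this class computed alike it is the allowance that counts: 1.7 kcal/mol around the barrier at M06-2X/def2-TZVP with the median added, as in eight of ten or more of these steps. This step's own sum, 45.6 kcal/mol, misses its barrier at ωB97M-V/def2-TZVP by 1.2 kcal/mol: within the allowance; with nothing added the two barriers lie 0.9 kcal/mol apart; this step is itself among the 68 steps counted.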